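On seeing the structures, the forecaster thought of a skeleton that would have to fold into a small ring. The reactant is `[H]/N=C(\C#N)OCC`, and the product is `CCOc1nc1=N`. In labelled form the step is `[H]/N=[C:5](\[C:6]#[N:8])[O:3]CC>>CC[O:3][c:6]1[n:8][c:5]1=N`. In the reactant the ethoxy oxygen O3 is bonded to the imine carbon C5, and C5 carries the cyano group made of C6 and N8. In the product O3 is attached to C6, and C5, C6 and N8 make up a ring of three atoms, with the imine nitrogen outside the ring on C5. Reading one drawing against the other, O3-C6 forms, C5-N8 forms, and O3-C5 breaks.

The forecaster pictured the ethoxy group as shifting from one carbon to its neighbour while the imine carbon would close onto the cyano nitrogen. It reasoned that the cyano group would have to bend out of its linear arrangement and give up part of its multiple bond. The forecaster judged that the product should lie high above the reactant in energy, since the small unsaturated ring would be costly and the delocalisation over imine, cyano group and oxygen lone pairs would be lost. The forecaster argued that nothing in the reactant would help to break the bond from oxygen to the imine carbon, because the oxygen was thought to stabilise that carbon by donation. With neither solvent nor catalyst to give relief, a very high barrier was expected. The forecaster inferred that a transition state leading to so costly a product should look like that product. The two new bonds were therefore expected to be close to made at the saddle point, and the transition state was expected to be late.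

The geometry of the saddle point comes next. Its reacting atoms form a ring of four atoms: O3, C5, C6 and N8. For the new bond from oxygen, the optimised structure has an O3-C6 distance of 1.65 Å at the transition state, against an O3-C6 distance of 1.30 Å at the product end of the path. The blind forecast of 1.90 Å for O3-C6 at the transition state came out 0.25 Å too long. The ring-closing contact is the second length to ask about. The saddle point shows a C5-N8 distance of 2.49 Å, while the closed ring has a C5-N8 distance of 1.44 Å at the product end of the path. On this contact, the blind forecast of 1.75 Å for C5-N8 at the transition state came out 0.74 Å too short. The bond that is given up stands at an O3-C5 distance of 1.97 Å. The starting structure has an O3-C5 distance of 1.34 Å at the reactant end of the path.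

How high does this arrangement lie? For what comes now, energies are given in electronic energy at M06-2X/def2-TZVP//B3LYP-D3(BJ)/def2-SVP in the gas phase, unless something else is named, and a barrier is counted from the minimum at the reactant end of the path. The two ends of the path are separated by a 29.9 kcal/mol reaction energy in electronic energy between the minima at the two ends of the path at M06-2X/def2-TZVP//B3LYP-D3(BJ)/def2-SVP in the gas phase. The climb to the saddle point was evaluated with three functionals: on the geometries optimised at B3LYP-D3(BJ)/def2-SVP, the saddle point's and those of the minima on both sides, the barrier in electronic energy above the minimum at the reactant end of the path in the gas phase comes to 77.7 kcal/mol at B3LYP-D3(BJ)/def2-SVP, 81.2 kcal/mol at ωB97M-V/def2-TZVP and 83.5 kcal/mol at M06-2X/def2-TZVP. As to the height, the blind forecast of 62.0 kcal/mol for the barrier in electronic energy above the minimum at the reactant end of the path at M06-2X/def2-TZVP//B3LYP-D3(BJ)/def2-SVP in the gas phase came out 21.5 kcal/mol too low.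

How far has each bond come at the top? Here the charges are IAO charges and the bond orders are of Wiberg's kind, in the IAO basis, at B3LYP-D3(BJ)/def2-SVP. Of the two new bonds, O3-C6 has made 41% of its change in bond order at the transition state, and C5-N8 has made 8% of its change in bond order. For the bond being given up, O3-C5 has made 74% of its change in bond order. The cyano group keeps a C6-N8 bond order of 2.33. In the calculation, on average the three forming and breaking bonds stand at 41% of their change in bond order. Concerning the place of the saddle point along the path, the blind forecast that the transition state would be late does not hold: this is a central transition state.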